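Groups on the reacting atoms, read off the drawing: `C[Si](C)(C)C[C@H:2](C)[C:6](=O)[CH:1]=[N+:7]=[N-:3]>>C[Si](C)(C)C[C@H:2](C)[CH:1]=[C:6]=O.[N:7]#[N:3]`. C2 is a saturated stereocentre with one hydrogen, a methyl group and a methylene group, and that methylene carries a trimethylsilyl group, which puts silicon two bonds away from C2. No heteroatom sits directly on C2. Its fourth bond goes to the carbonyl carbon C6, which carries the ketone oxygen. On the other side of C6 stands C1, with one hydrogen and the diazo unit: N7 bears the formal plus charge and the terminal N3 the formal minus. The reactant is a ketone with a diazo group on the carbon next to its carbonyl, and its alkyl side is branched at C2.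

In the reaction C1-N7 breaks and the nitrogen pair leaves as dinitrogen, in which N7-N3 rises to a triple bond. The branched carbon changes its partner: C2-C6 breaks and C2-C1 forms, and C6-C1 rises to a double bond. The organic product is a ketene whose C1 bears C2 and a hydrogen, with C6 left bearing just C1 and the oxygen.

For this reaction's class there is a card (a summary in numbers, counted over reactions of one class), made from 47 reactions that we computed ourselves; as drawn, each is a Wolff rearrangement; without exception they start from a diazoketone whose carbonyl carbon is bound to a CH2 group or a saturated CH group. At ωB97M-V/def2-TZVP//B3LYP-D3(BJ)/def2-SVP in the gas phase, all energies are electronic; a barrier counts from the minimum at the reactant end of the path. On the card the middle eight tenths of the barriers run from 32.7 kcal/mol to 37.0 kcal/mol, around a median of 33.9 kcal/mol. Tried on its own members, each left out in turn, the median of the others misses the calculated barrier by 1.4 kcal/mol on the mean; 81% of these estimates lie within two kcal/mol. This reaction's own estimate, made without it, is 33.9 kcal/mol. Calculated, this reaction's barrier is 38.9 kcal/mol. Of the card's barriers eight in ten fill a range, and this one lies over its upper end. By 5.0 kcal/mol the estimate is too low: a miss larger than the card's mean error, 1.4 kcal/mol. At the saddle point, C2-C1 spans 2.21 Å to 2.28 Å over the card's middle eight tenths, is estimated at 2.24 Å and calculated at 2.29 Å; C2-C6 spans 1.59 Å to 1.66 Å over the card's middle eight tenths, is estimated at 1.61 Å and calculated at 1.66 Å; C1-N7 spans 2.09 Å to 2.22 Å over the card's middle eight tenths, is estimated at 2.15 Å and calculated at 2.17 Å.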